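`c1cc(/[C:11]([CH:8]=[CH2:10])=[CH:1]/[CH:7]=[CH:9]\[CH3:6])co1`

Let me start with what is drawn. I have `C=C/[C:11](c1ccoc1)=[CH:1]\[CH:7]=[CH:9]/[CH3:6]`. C6 is a methyl carbon, and H6 sits on it. C6 is bonded to C9. C9 is double-bonded to C7, C7 is bonded to C1, and C1 is double-bonded to C11. C11 carries a furan ring and a vinyl group. The end carbon of that vinyl group is C10, joined to C11 through C8, as this drawing labels it: `c1cc(/[C:11]([CH:8]=[CH2:10])=[CH:1]/[CH:7]=[CH:9]\[CH3:6])co1`.

The question is where H6 lands. One route is `C=C/[C:11](c1ccoc1)=[CH:1]\[CH:7]=[CH:9]/[CH3:6]>>C=C[C@@H:11](c1ccoc1)/[CH:1]=[CH:7]\[CH:9]=[CH2:6]`. Here H6-C6 breaks and H6-C11 forms. The other route is `c1cc(/[C:11]([CH:8]=[CH2:10])=[CH:1]/[CH:7]=[CH:9]\[CH3:6])co1>>c1cc([C:11](=[CH:8]/[CH3:10])/[CH:1]=[CH:7]\[CH:9]=[CH2:6])co1`. Here H6-C6 breaks and H6-C10 forms. I note the common part: both routes break the same bond. I note the difference too: the receiving carbon is C11, which bears the ring and the vinyl group, or C10, which bears neither.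

Now the drawn skeleton. On both routes C6-C9 rises to a double bond and C7-C1 rises to a double bond. On both, C9-C7 drops to a single bond and C1-C11 drops to a single bond. The route to C10 also has C11-C8 rising to a double bond and C8-C10 dropping to a single bond.

The forecaster reasoned that the shift to C11 would need a compact cyclic arrangement. It reasoned that the shift to C10 would run through a helical triene along an easy path between the chain ends. The forecaster argued that H6 would arrive at a carbon already carrying two groups, and that conjugation with those groups would be lost along the way. It thought that the whole triene framework would stay conjugated with the ring on the way to C10. The forecaster expected that the path to C10 would have the lower barrier, and it thought that the gap between the two could be sized from these arguments.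

The setting, unless another is named: electronic energy, ωB97M-V/def2-TZVP//B3LYP-D3(BJ)/def2-SVP, the gas phase, with a barrier measured from the reactant at its lowest located minimum. The blind forecast that the one-seven hydrogen shift to EZ-alkenes path would have the lower barrier holds: the barrier in electronic energy above the reactant at its lowest located minimum at ωB97M-V/def2-TZVP//B3LYP-D3(BJ)/def2-SVP in the gas phase on the one-five hydrogen shift to Z-alkene path, 42.8 kcal/mol, is higher than that on the one-seven hydrogen shift to EZ-alkenes path, 27.9 kcal/mol. On the size of the gap, the blind forecast of 10.0 kcal/mol for the gap by which the one-seven hydrogen shift to EZ-alkenes path would lie below the other, both barriers taken in electronic energy above the reactant at its lowest located minimum at ωB97M-V/def2-TZVP//B3LYP-D3(BJ)/def2-SVP in the gas phase, came out 4.9 kcal/mol too small.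

I write the difference down once more as a plain figure. The barrier in electronic energy above the reactant at its lowest located minimum at ωB97M-V/def2-TZVP//B3LYP-D3(BJ)/def2-SVP in the gas phase of the one-seven hydrogen shift to EZ-alkenes path lies 14.9 kcal/mol below that of the one-five hydrogen shift to Z-alkene path. The one-seven hydrogen shift to EZ-alkenes path is favoured over the one-five hydrogen shift to Z-alkene path, of the paths computed.

Where do the two products land relative to the reactant? The reaction energy in electronic energy between the reactant and the product, each at its lowest located minimum at ωB97M-V/def2-TZVP//B3LYP-D3(BJ)/def2-SVP in the gas phase on the one-five hydrogen shift to Z-alkene path, 7.5 kcal/mol, is higher than that on the one-seven hydrogen shift to EZ-alkenes path, -0.5 kcal/mol.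

Now the saddle points. By bond order is meant the Wiberg bond order in the IAO basis, by charge the IAO charge, at B3LYP-D3(BJ)/def2-SVP. The transition state is central in both paths.

Taking C11 as the receiver, I find lengths of 1.45 Å for H6-C11 and 1.45 Å for H6-C6 at the transition state of the one-five hydrogen shift to Z-alkene path. Taking C10 as the receiver, I find lengths of 1.37 Å for H6-C10 and 1.37 Å for H6-C6 at the transition state of the one-seven hydrogen shift to EZ-alkenes path. At the transition state of the one-seven hydrogen shift to EZ-alkenes path, H6-C6 and H6-C10 are about equally far along.

Next, the charges. The two paths are about the same in the charge on H6 and the charge on C6, all at the transition state. The receiving carbons are where the routes part, and they carry -0.07 e on C11 at the transition state of the one-five hydrogen shift to Z-alkene path and -0.33 e on C10 at the transition state of the one-seven hydrogen shift to EZ-alkenes path.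

I check the two routes once more. The barrier in electronic energy above the reactant at its lowest located minimum at B3LYP-D3(BJ)/def2-SVP in the gas phase on the one-seven hydrogen shift to EZ-alkenes path, 21.8 kcal/mol, is lower than that on the one-five hydrogen shift to Z-alkene path, 41.2 kcal/mol.

Last, I set the breaking bond of one route beside that of the other. H6-C6 at the transition state of the one-seven hydrogen shift to EZ-alkenes path, 1.37 Å, is shorter than that bond at the transition state of the one-five hydrogen shift to Z-alkene path, 1.45 Å.

Does the H6-C6 distance at the transition state go along with the barrier here?

In this pair the lower barrier in electronic energy above the reactant at its lowest located minimum at ωB97M-V/def2-TZVP//B3LYP-D3(BJ)/def2-SVP in the gas phase goes with the shorter H6-C6 distance at the transition state.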